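A vinyl group on one partner, and an ethyl group and a methyl ester group on the other, sit directly on the reacting atoms of `C=C[C:4]#[N+:2][O-:9].CC[C:8]#[C:7]C(=O)OC>>C=C[c:4]1[n:2][o:9][c:7](C(=O)OC)[c:8]1CC`. As drawn, from left to right, this step is a 1,3-dipolar cycloaddition of a nitrile oxide to an alkyne. In `C=C[C:4]#[N+:2][O-:9]` the reacting atoms form a chain of three: C4 is triply bonded to N2, and O9 is singly bonded to N2. N2 carries a formal positive charge and O9 a formal negative charge. The vinyl group is attached at C4, which places a carbon-carbon double bond right beside the carbon end of the nitrile oxide. The partner `CC[C:8]#[C:7]C(=O)OC` is an alkyne with no hydrogen on either triply bonded carbon. C8 carries the methylene carbon of the ethyl group, and C7 carries the carbonyl carbon of the ester group, whose single-bonded oxygen bears the methyl group. The two alkyne ends therefore differ, and the drawing fixes which end meets which end of the nitrile oxide. Two bonds form: C4-C8 joins the nitrile oxide carbon to the ethyl-bearing alkyne carbon, and O9-C7 joins the oxygen to the ester-bearing alkyne carbon. C4-N2 and C8-C7, both triple in the reactants, stand as ring bonds in the product. No hydrogen moves, and no bond inside the vinyl, ethyl or ester group changes as drawn. New in `C=Cc1noc(C(=O)OC)c1CC` is a five-membered ring of three carbons, one nitrogen and one oxygen, with the nitrogen and oxygen adjacent and no formal charges left. The geometries come from B3LYP-D3(BJ)/def2-SVP; the barriers, electronic energies in the gas phase, count from the separated molecules. At B3LYP/def2-SVP this step's barrier is 18.9 kcal/mol, at B3LYP-D3(BJ)/def2-SVP 11.9 kcal/mol: a move by -7.0 kcal/mol. The class's own record, 107 steps computed alike: a median move of -6.7 kcal/mol, eight of ten from -8.5 kcal/mol to -5.2 kcal/mol: this step lies inside that span. In eight of ten or more of these steps the class's median, added to the barrier at B3LYP/def2-SVP, gave the barrier at B3LYP-D3(BJ)/def2-SVP to within 1.8 kcal/mol: on a next step of the class computed alike allow for that much. For this step the sum is 12.2 kcal/mol and the barrier at B3LYP-D3(BJ)/def2-SVP 11.9 kcal/mol: 0.3 kcal/mol apart, within the allowance.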